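`C[C:4](=[O:6])[C@H:5](c1ccncc1)[SiH3:3]`

A: What stays the same in both reactions is the reacting core: a carbonyl carbon C4 with its oxygen O6, joined to C5, and C5 carries the silyl silicon Si3 and a pyridyl ring. The first reaction as drawn is `C[C:4](=[O:6])[C@H:5](c1ccncc1)[SiH3:3]>>C/[C:4]([O:6][SiH3:3])=[CH:5]/c1ccncc1`, and the second is `C[C:4](=[O:6])[C@@H:5](c1cccnc1)[SiH3:3]>>C/[C:4]([O:6][SiH3:3])=[CH:5]/c1cccnc1`.

B: Then what happens to that core?

A: In the same step, Si3-O6 forms and Si3-C5 breaks. C5-C4 rises to a double bond, and C4-O6 drops to a single bond. The silyl group ends up on oxygen in both drawings.

B: And the one change between the two?

A: It is the place of the ring nitrogen. In the 4-pyridyl member the nitrogen stands opposite the ring carbon bound to C5. In the 3-pyridyl member one ring carbon lies between the nitrogen and that ring carbon. The ring as a whole hangs on C5, an atom that loses a bond, yet the nitrogen itself is neither a reacting atom nor next to one. The change lies further off, inside the ring.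

B: Does a shift that distant reach the barrier? And does it reach the reacting bonds at the transition state?

A: Take the energy question now. Unless something else is named, an energy here is an electronic energy at ωB97M-V/def2-TZVP on geometries from B3LYP-D3(BJ)/def2-SVP in the gas phase, and a barrier is counted from the reactant at its lowest located minimum. In the calculation, going from the 4-pyridyl member to the 3-pyridyl member raises the barrier in electronic energy above the reactant at its lowest located minimum at ωB97M-V/def2-TZVP//B3LYP-D3(BJ)/def2-SVP in the gas phase by 1.3 kcal/mol, from 27.7 kcal/mol to 29.0 kcal/mol.

B: Now the transition states. The ring stands on C5. The bond to ask about next is Si3-C5, and then Si3-O6. What measure do you use for them?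

A: By bond order is meant the Wiberg bond order in the IAO basis, by charge the IAO charge, at B3LYP-D3(BJ)/def2-SVP. On that measure, Si3-C5 and Si3-O6 are about equally far along at the transition state of the 4-pyridyl member, and Si3-C5 and Si3-O6 are about equally far along at the transition state of the 3-pyridyl member.

B: Where on the path does the saddle point stand?

A: Here the answer covers the pair: the transition state is central in both members.

B: What about the charges on the reacting atoms, and how evenly the bonds change?

A: Side by side, the two members are about the same in the mean share of their change in bond order that the two forming and breaking bonds have made, the charge on Si3, the charge on C5, the charge on O6 and the synchronicity, all at the transition state.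

B: Where does the step end? The products are `C/C(=C/c1ccncc1)O[SiH3]` and `C/C(=C/c1cccnc1)O[SiH3]`.

A: For those two ends, the reaction energy in electronic energy between the separate, relaxed molecules of the two sides at ωB97M-V/def2-TZVP//B3LYP-D3(BJ)/def2-SVP in the gas phase for the 4-pyridyl member, -10.1 kcal/mol, and that for the 3-pyridyl member, -10.1 kcal/mol, are about the same.

B: One last look, then. What do the barriers come to with the method of the geometries alone?

A: There, the barrier in electronic energy above the reactant at its lowest located minimum at B3LYP-D3(BJ)/def2-SVP in the gas phase for the 3-pyridyl member, 32.0 kcal/mol, is higher than that for the 4-pyridyl member, 30.6 kcal/mol.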